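`C=[N:3][C-:2]=[N+:9]=[CH:8][N:7]=[CH2:6]`

One bond has to be made and none has to be broken: C6-C2 forms. It joins the terminal methylene carbon C6 to the carbon C2 that carries the formal negative charge in `C=[N:3][C-:2]=[N+:9]=[CH:8][N:7]=[CH2:6]`. In that open chain C2 is bonded to N9, which carries the formal positive charge, N9 to C8, C8 to N7 and N7 to C6. The chain therefore closes on itself, and the drawn product `C=[N:3][C:2]1=[N:9][CH:8]=[N:7][CH2:6]1` is a five-membered ring without formal charges. As drawn, C6-N7 drops to a single bond, C8-N7 rises to a double bond and C8-N9 drops to a single bond. The exocyclic imine nitrogen N3 stays on C2 throughout.

At the saddle point the reacting atoms form a ring of five atoms. This saddle point and the minima on both sides of it were optimised at B3LYP-D3(BJ)/def2-SVP; every other level discussed below enters as a single point on those geometries.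

Two questions are open. How high is the barrier to this closure? And how does the number differ when the level is exchanged while the geometries are kept? As to conventions, what follows is electronic energy at B3LYP-D3(BJ)/def2-SVP in the gas phase wherever nothing else is named, with each barrier counted from the minimum at the reactant end of the path.

The shifts come before the absolute values. With the dispersion term left out, set against B3LYP-D3(BJ)/def2-SVP, B3LYP/def2-SVP//B3LYP-D3(BJ)/def2-SVP moves the barrier, counted from the minimum at the reactant end of the path, by 0.5 kcal/mol, which counts as about the same, both in electronic energy in the gas phase. For the third level the calculation finds that, set against B3LYP-D3(BJ)/def2-SVP, ωB97M-V/def2-TZVP//B3LYP-D3(BJ)/def2-SVP lowers the barrier, counted from the minimum at the reactant end of the path, by 2.6 kcal/mol, both in electronic energy in the gas phase.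

The barriers themselves can then be set out in the same order. The geometry's own level yields a barrier of 2.8 kcal/mol in electronic energy above the minimum at the reactant end of the path at B3LYP-D3(BJ)/def2-SVP in the gas phase. The second entry is a barrier of 3.3 kcal/mol in electronic energy above the minimum at the reactant end of the path at B3LYP/def2-SVP//B3LYP-D3(BJ)/def2-SVP in the gas phase. The third entry is a barrier of 0.1 kcal/mol in electronic energy above the minimum at the reactant end of the path at ωB97M-V/def2-TZVP//B3LYP-D3(BJ)/def2-SVP in the gas phase.

What remains is the energy change between the two minima. The same sequence of levels begins with a reaction energy in electronic energy between the minima at the two ends of the path at B3LYP-D3(BJ)/def2-SVP in the gas phase that comes to -39.5 kcal/mol. Next comes a reaction energy in electronic energy between the minima at the two ends of the path at B3LYP/def2-SVP//B3LYP-D3(BJ)/def2-SVP in the gas phase that comes to -38.9 kcal/mol. The series closes with a reaction energy in electronic energy between the minima at the two ends of the path at ωB97M-V/def2-TZVP//B3LYP-D3(BJ)/def2-SVP in the gas phase that comes to -56.5 kcal/mol.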